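The ring of atoms in which the bonds change can be read from the reaction as drawn: `Fc1ccc(/[CH:1]=[S+:2]/[O-:3])cc1.CS[CH:8]=[CH2:9]>>CS[C@@H:8]1[O:3][S:2][C@@H:1](c2ccc(F)cc2)[CH2:9]1`. The step drawn here, read from left to right, is a 1,3-dipolar cycloaddition of a sulfine (a thiocarbonyl oxide) to an alkene.

Three of its atoms come from the sulfine `[O-:3]/[S+:2]=[CH:1]/c1ccc(F)cc1`: the carbon C1, the sulfur S2 and the oxygen O3, joined in that sequence. As drawn, C1 and S2 share a double bond, S2 carries a formal positive charge and O3 a formal negative charge. C1 bears one hydrogen and a para-fluorophenyl group. The other two atoms come from the alkene `[CH2:9]=[CH:8]SC`, methyl vinyl sulfide: C8 and C9, joined by a double bond. C8 bears one hydrogen and the methylthio group, whose sulfur is bonded directly to C8 and stands outside the reacting atoms. C9 is a methylene end with two hydrogens.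

At the saddle point the reacting atoms form a ring of five atoms, and the transition state is exo.

Two new bonds join the two molecules. C1-C9 forms between the carbon bearing the aryl group and the methylene end. O3-C8 forms between the oxygen and the carbon bearing the methylthio group. C1-S2 drops to a single bond, and C9-C8 drops to a single bond. O3-S2 is drawn as a single bond on both sides of the arrow.

The product `CS[C@H:8]1[CH2:9][C@H:1](c2ccc(F)cc2)[S:2][O:3]1` is a saturated ring of five atoms, running C1, S2, O3, C8, C9 and back to C1, and it carries no formal charge as drawn. In this ring S2 is bonded to C1 and O3. C8 is bonded to O3, to C9, to the methylthio sulfur and to one hydrogen. C1 keeps its aryl group and its hydrogen, and C9 stands as a methylene group between C1 and C8. C1 and C8 are both stereocentres in the product, each with its configuration drawn.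

How far have C1-C9 and O3-C8 come at the saddle point, and where does this step stand among the others of its class?

At B3LYP-D3(BJ)/def2-SVP in the gas phase: electronic energies, counted from the complex of the two partners; a bond's progress is the share made of its change in Wiberg bond order between the path's two ends. This step's barrier is 13.8 kcal/mol and its reaction energy -32.2 kcal/mol. At the saddle point C1-C9 measures 2.05 Å (bond order 0.47) and O3-C8 measures 2.40 Å (bond order 0.23). The 299 steps of its class, computed alike, have a median of 37% for how far the two forming bonds have come at the saddle point, and eight of ten lie between 33% and 39%; here it is 35% on the mean: this step lies inside that span. These steps split at their median reaction energy, -30.6 kcal/mol: the more downhill half has its saddle points at a median of 36%, the other half at 38%: in this class the bonds have come less far at the saddle points of the more downhill steps; this step is of the more downhill half. Its class beside two others computed alike, in the order of their median reaction energies; each gives that median and the median of how far the bonds have come at the saddle points: 222 steps of the kind a diimide reduction of an alkene: -71.4 kcal/mol, 21%; this step's own class, 299 steps: -30.6 kcal/mol, 37%; 143 steps of the kind a [2+2] cycloreversion of a beta-lactone to a ketene and a carbonyl compound: +25.4 kcal/mol, 62%. Eight of ten or more of the steps of this step's class keep within 4 points of its median; allow for as much on a next step of the class; less far the more downhill that next step is. At the more reliable ωB97M-V/def2-TZVP the median reaction energy for this step's class would be about -27 kcal/mol in place of -30.6 kcal/mol.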